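`[RhH:4]<-1(<-[CH:5](=[CH2:3]1)[C@@]1(O[C@H]1C[C@H]1C(CC[C@H]2[C@@](C(=O)O)(CCC[C@]12C)C)=C)C)(<-[C-]#[O+])(<-[P](C(C)(C)C)(C(C)(C)C)C(C)(C)C)<-[C-:1]#[O+]`

Next to the metal, Rh4, sit the hydrogen H4 and the alkene C5-C3, held side-on, and beyond C5 comes an epoxide carbon that also carries a methyl group. The whole thing is a decalin acid with a vinyl epoxide on its side chain, sitting on a rhodium centre, and the step looks like this: `[RhH:4]<-1(<-[CH:5](=[CH2:3]1)[C@@]1(O[C@H]1C[C@H]1C(CC[C@H]2[C@@](C(=O)O)(CCC[C@]12C)C)=C)C)(<-[C-]#[O+])(<-[P](C(C)(C)C)(C(C)(C)C)C(C)(C)C)<-[C-:1]#[O+]>>[Rh:4](<-[P](C(C)(C)C)(C(C)(C)C)C(C)(C)C)(<-[C-:1]#[O+])([C@@H:5]([C@]1(C)O[C@H]1C[C@@H]1[C@]2(C)[C@@H](CCC1=C)[C@@](C(O)=O)(CCC2)C)[CH3:3])<-[C-]#[O+]`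

A neural network potential named OrbMol v2 provided geometries and energies. The ligands of Rh4 at the start include tri-tert-butylphosphine and two carbon monoxide ligands. What happens here is an insertion of an alkene into a rhodium-hydrogen bond that gives the branched alkyl. As drawn, C3-H4 forms, and Rh4-H4 and Rh4-C3 break.

Now follow the chain out from the epoxide. Its other carbon carries a hydrogen and a methylene link, and that link runs into the decalin, whose ring carbons hold an exocyclic methylene, a methyl group at the ring fusion, and a quaternary carbon with a methyl group beside a carboxylic acid. None of those atoms carries a label in this step, and the epoxide, the exocyclic alkene and the acid stay in place from the start to the end.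

The drawing leaves a few things open. How does the alkene face the metal hydrogen before H4 can reach C3? The alkene starts turned across the bond from Rh4 to H4 and must line up on the way. Were other arrangements of the groups around Rh4 tried? Forms with the ligands rearranged were not computed.

How far has the transfer gone at the top of the path? Rh4-H4 is 1.54 Å at the start and 1.62 Å at the saddle. At the saddle point C3-H4 is 1.49 Å, at the end 1.09 Å. What holds the alkene to the metal at that moment? Rh4-C3 stands at 2.25 Å in the transition state. Rh4-C5 is 2.17 Å in the transition state. At the transition state the angle C5-Rh4-H4 comes to 74°. What happens to the link between the alkene carbons along the way? At the start C5-C3 is 1.38 Å, at the saddle point 1.43 Å, at the end 1.53 Å. And what of the carbonyl group on Rh4 through C1? At the start Rh4-C1 is 1.93 Å, at the saddle point 1.98 Å, at the end 1.86 Å. In the final drawing C3 is a methyl group, and C5 sits on Rh4 through a single bond.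

OrbMol v2 aims to copy ωB97M-V/def2-TZVPD; a small network taught at this level on similar steps corrected the electronic energies. What does the climb cost, and where does the path land?

The zero is the starting form, with gas-phase electronic energy. This step carries a 14.4 kcal/mol barrier. The path started from one starting conformer. The end lies at 0.7 kcal/mol against the start, which counts as level. Zero-point energy is left out of the electronic energies, while a hydrogen moves in this step.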